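`CC(C)[N+:1](=[CH2:3])[CH-:6][C:10](C)=[C:2](C)[CH3:4]>>CC(C)[N:1]([CH3:3])/[CH:6]=[C:10](/C)[C:2](C)=[CH2:4]`

`C[C:10]([CH-:6][N+:1](c1cccnc1)=[CH2:3])=[C:2](C)[CH3:4]>>C/[C:10](=[CH:6]/[N:1](c1cccnc1)[CH3:3])[C:2](C)=[CH2:4]`

As drawn, from left to right, either reaction is a [1,6] shift of hydrogen from a methyl group, cis to the dipole on the far carbon of the vinyl group, to the methylene end of a vinyl azomethine ylide, giving an N-methyl-1-aminodiene.

The single change between the two structures is the group on N1: an isopropyl group in the isopropyl member, a 3-pyridyl group in the 3-pyridyl member. The isopropyl group is joined to N1 through its central carbon. The 3-pyridyl group is a six-membered ring that holds one ring nitrogen, and a ring carbon is joined to N1. Each reactant is an ylide: N1 carries the formal positive charge and is double-bonded to the methylene carbon C3 and single-bonded to C6, which carries the formal negative charge and one hydrogen. C6 is bonded to C10, and C10 is double-bonded to C2. C10 bears one methyl group; C2 bears two, and one of these is C4, the methyl carbon that holds H4. In both members H4-C3 forms and H4-C4 breaks. C4-C2 and C10-C6 each rise to a double bond, while C2-C10 and N1-C3 each drop to a single bond. The bond from N1 to the changed group is neither formed nor broken. N1 stands next to C3, the atom that receives H4, and is separated from C4 by C6, C10 and C2. Each product is neutral: C3 is now a methyl group on N1, and C6, C10, C2 and C4 form a diene that carries N1 at C6.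

The energies at both levels rest on the geometries optimised at B3LYP-D3(BJ)/def2-SVP; the numbers compared are electronic energies in the gas phase; gaps of 1.0 kcal/mol or less are left uncalled; for either member a barrier is the height above the reactant at its lowest located minimum. At B3LYP/def2-SVP the barrier is 3.8 kcal/mol for the isopropyl member and 2.7 kcal/mol for the 3-pyridyl member; the 3-pyridyl member's is the lower by 1.1 kcal/mol. For the isopropyl member the barrier at B3LYP-D3(BJ)/def2-SVP is 3.4 kcal/mol, for the 3-pyridyl member it is 2.3 kcal/mol; the gap is 1.1 kcal/mol, and the lower barrier is the 3-pyridyl member's. The change from B3LYP/def2-SVP to B3LYP-D3(BJ)/def2-SVP moves the isopropyl member's barrier by -0.4 kcal/mol and the 3-pyridyl member's by -0.4 kcal/mol: taken as the 3-pyridyl member's barrier less the isopropyl member's, the gap is -1.1 kcal/mol before the change and after, the same to the tenth. Among 80 counted pairs that 81 reactions of the class form, a single barrier moves by a median of 1.1 kcal/mol, the gap of a pair by a median of 0.3 kcal/mol, signs left aside; eight of ten gaps stay within 0.9 kcal/mol; taken over the 47 pairs whose gap is called at B3LYP/def2-SVP: the same order at B3LYP-D3(BJ)/def2-SVP in 39, the other order in none, too close to call in 8; the class's count takes in this pair too. As for a further pair of this class, take the gap at B3LYP/def2-SVP as the estimate of the gap at B3LYP-D3(BJ)/def2-SVP, usually to within 0.9 kcal/mol; a barrier by itself moves by 1.1 kcal/mol in the median, at least twice as far as a gap (0.3 kcal/mol); what is counted is what the change of level does to a pair's gap, not the error of either level. This pair's gap moves by 0.0 kcal/mol, within the allowance of 0.9 kcal/mol; the order of the two holds, with the 3-pyridyl member the lower at B3LYP/def2-SVP as at B3LYP-D3(BJ)/def2-SVP.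

How often such an estimate holds was counted on some computed cases of the class; for further cases it may hold less often.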